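Student: In `CS(=O)(=O)[N:3]=[N+:9]=[N-:8].N#C[C:6]#[C:1]C#N>>CS(=O)(=O)[n:3]1[n:9][n:8][c:1](C#N)[c:6]1C#N`, which bonds change, and how high is the climb?

Tutor: Begin with the drawing. Two bonds have to form, N3-C6 and N8-C1, and none has to break. C6-C1 starts as a triple bond, and N9-N8 sits inside the azide chain. The product is a ring of five atoms. The step drawn here, read from left to right, is a 1,3-dipolar cycloaddition of an azide to an alkyne. Partner A is `CS(=O)(=O)[N:3]=[N+:9]=[N-:8]`, which bears N3, N8 and N9, and partner B is `N#C[C:6]#[C:1]C#N`, which bears C1 and C6.

Now look at what sits on the reacting atoms. N3 carries the sulfonyl group, N9 stands between N3 and N8, and N8 ends the chain. C1 and C6 each carry a cyano group. That leaves three open questions. How far apart are the reacting atoms at the saddle point? How far has each new bond come there? What does the whole step cost?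

Take the distances. The optimised structure has N3-C6 at 2.07 Å and N8-C1 at 2.17 Å at the transition state. By bond order is meant the Wiberg bond order in the IAO basis, by charge the IAO charge, at B3LYP-D3(BJ)/def2-SVP. On that count the calculation finds N3-C6 with a bond order of 0.34 at the transition state and N8-C1 with a bond order of 0.31. At the transition state, N3-C6 and N8-C1 are about equally far along. Inside the partners stand C6-C1 with a bond order of 2.21 at the transition state and N9-N8 with a bond order of 2.18. Where does this point lie between the two ends? The two forming bonds have made 26% of their change in bond order on average, and the saddle point is early.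

Next, what happens to the charge on the reacting atoms? Partner A shows -0.53 e on N3 at the reactant end of the path and -0.41 e on N3 at the transition state. Partner B shows 0.01 e on C1 at the reactant end of the path and -0.04 e on C1 at the transition state.

Now the energies. Energies are given in electronic energy at ωB97M-V/def2-TZVP//B3LYP-D3(BJ)/def2-SVP in the gas phase and a barrier is counted from the separated molecules, unless something else is named. How high is the climb? The calculation arrives at a barrier of 21.6 kcal/mol at ωB97M-V/def2-TZVP//B3LYP-D3(BJ)/def2-SVP in the gas phase, in electronic energy, above the separated molecules. What does it take to bend each partner into shape? The electronic distortion energy of partner A at B3LYP-D3(BJ)/def2-SVP in the gas phase, 21.1 kcal/mol, is larger than that of partner B, 13.8 kcal/mol. The 21.1 kcal/mol of electronic energy to distort partner A, the 13.8 kcal/mol of electronic energy to distort partner B and the electronic interaction energy of -19.2 kcal/mol between them add up to the barrier of 15.7 kcal/mol in electronic energy above the separated molecules at B3LYP-D3(BJ)/def2-SVP in the gas phase. Where does the step end? The path has a single stage, and it closes with a reaction energy of -59.7 kcal/mol at ωB97M-V/def2-TZVP//B3LYP-D3(BJ)/def2-SVP in the gas phase, in electronic energy, between the separate, relaxed molecules of the two sides.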